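At the reactant end of the path, before any bond has started to change, there are two intact ketenes and no new link between them: `ClC=[C:5]=[O:3].C[C:4](F)=[C:2]=O>>C[C@@:4]1(F)/[C:5](=C\Cl)[O:3][C:2]1=O`. As drawn, from left to right, this step is a [2+2] cycloaddition of two ketenes to a 4-alkylidene beta-lactone (the diketene type).

Reading the left-hand molecule as a synthetic chemist would, this is chloroketene. One end is a carbon carrying a chlorine atom and a hydrogen atom. That carbon is double-bonded to C5, the central ketene carbon, and C5 is double-bonded to the oxygen O3. The right-hand molecule is the second ketene. Its substituted end, C4, carries a methyl group and a fluorine atom. C4 is double-bonded to C2, the central carbon of this ketene, and C2 is double-bonded to an oxygen that has no label.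

Now the connections. Two bonds form. C4-C5 is a new bond, running from the substituted end of the methyl and fluorine ketene to the central carbon of chloroketene. C2-O3 is the other new bond, running from the central carbon of the methyl and fluorine ketene to the oxygen of chloroketene. In the same step, C4-C2 drops to a single bond, and C5-O3 drops to a single bond. Every pair of atoms joined in the two ketenes stays joined in the product, so nothing comes apart here.

The product holds a four-membered ring made of C4, C5, O3 and C2. Going round that ring, C4 bears the methyl group and the fluorine atom, and it is drawn as a stereocentre with one definite configuration. C5 keeps a double bond to the carbon carrying chlorine and hydrogen, and that double bond now stands outside the ring, drawn with one definite geometry. O3 carries no group and sits between C5 and C2. C2 keeps its double bond to the unlabelled oxygen, which gives the ring its ester group. The reacting atoms therefore differ plainly: both substituents of the second ketene sit directly on C4, while the chlorine sits on the carbon next to C5.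

Counted from the complex of the two partners, the energies are electronic, at B3LYP-D3(BJ)/def2-SVP in the gas phase; how far a bond has come is measured by the share made of its change in Wiberg bond order from end to end of the path. 14.9 kcal/mol up to the saddle point, -40.5 kcal/mol from end to end of the path. At the saddle point C4-C5 measures 1.98 Å (bond order 0.40) and C2-O3 measures 2.42 Å (bond order 0.11). At the saddle point the two forming bonds have come 26% of their way on the mean; its class, 251 steps computed alike, has a median of 33%, with eight of ten from 26% to 44%: this step lies at the lower edge of that span, within a point of its end. Halved at the median of their reaction energies, -30.8 kcal/mol, these steps show a median of 28% at the saddle points of the more downhill half and of 39% in the other half: in this class the bonds have come less far at the saddle points of the more downhill steps; this step is of the more downhill half. Over 87 classes computed alike the classes' saddle points lie at a median of 27% in the most downhill third of the classes, by their median reaction energies (-107.9 kcal/mol to -31.5 kcal/mol), of 39% in the middle third and of 51% in the third at the uphill end (-9.5 kcal/mol to +39.7 kcal/mol); this step's class, at -30.8 kcal/mol, stands in the middle third; for related steps textbooks know this direction, the more downhill the earlier the saddle point, as the Hammond postulate. Over the steps of this step's class the bond in C4-C5's place is the further along at the saddle point in 97 of every 100, the one in C2-O3's place in 0; in 3 the two are level or no call can be made; in this step C4-C5 is the further along. A next step of this step's class has 11 points to allow for around the class's median: eight of ten or more of its steps keep within that; less far the more downhill that next step is.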